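The forecaster could see the two drawn structures, the list of bonds that change, the method and the medium. It could see no energy, no distance and no bond order from the calculation. To name the players: partner A is `[O-:3][N+:8]#[C:6]Cl`, which bears O3, C6 and N8, and partner B is `CC(=O)/[CH:2]=[CH:5]/C(F)(F)F`, which bears C2 and C5. In partner A the chlorine sits on C6, which is joined to N8, and N8 carries O3 with its formal negative charge. In partner B the double bond C5-C2 has an acetyl group on C2 and a trifluoromethyl group on C5, on opposite sides as drawn. The product `CC(=O)[C@H:2]1[O:3][N:8]=[C:6](Cl)[C@@H:5]1C(F)(F)F` holds a five-membered ring. To get there, C6-C5 forms and O3-C2 forms, C5-C2 drops to a single bond, and C6-N8 drops from a triple to a double bond.

From these structures the forecaster reasoned toward four things. On the barrier, the forecaster argued that an alkene carrying two such groups should react readily with a partner of this kind. It reasoned also that counting from the complex of the two partners would add to the climb, and that the trifluoromethyl group would cost something further. The forecaster concluded that the barrier should be of moderate height. On the two new bonds, the forecaster assumed that both would lie in the range usual for ring closures of this type. It thought that the bond from oxygen to the acetyl-bearing carbon would be the shorter of the two at the saddle point. The carbon-carbon bond was expected to be the longer one, since the forecaster pictured the carbon next to the trifluoromethyl group as the harder one to reach. On the look of the saddle point, the forecaster judged that the new bonds would still be long against their lengths in the product and that the partners would be only slightly distorted. It therefore expected an early transition state.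

Now to the calculation, geometry before energy. At the saddle point the reacting atoms form a ring of five atoms, the enone part is s-cis, and the path runs in one stage. The optimised structure has C6-C5 measuring 2.27 Å at the transition state. On this carbon-carbon distance, the forecast of 2.25 Å for C6-C5 is 0.02 Å shorter than the calculated value and counts as a hit. The same bond ends as C6-C5 measuring 1.51 Å at the product end of the path.

The other new bond runs from the oxygen of partner A to the acetyl-bearing carbon of partner B, and the saddle point shows O3-C2 measuring 2.37 Å at the transition state. The forecast of 2.10 Å for O3-C2 is 0.27 Å shorter than the calculated value. The guess that O3-C2 would be the shorter of the two new bonds at the saddle point does not hold. In the finished ring the calculation finds O3-C2 measuring 1.45 Å at the product end of the path.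

Distances are one way of asking how far the bonds have come; bond orders are another. A word on terms: by bond order is meant the Wiberg bond order in the IAO basis, by charge the IAO charge, at B3LYP-D3(BJ)/def2-SVP. The computed values are C6-C5 with a bond order of 0.25 at the transition state and O3-C2 with a bond order of 0.18. Set against the whole change from reactant to product, the two forming bonds have made 22% of their change in bond order on average. As to where the saddle point lies on the path, the blind forecast that the transition state would be early holds: the transition state is early.

That leaves the height of the climb. For the energies, what follows is electronic energy at ωB97M-V/def2-TZVP on geometries from B3LYP-D3(BJ)/def2-SVP in the gas phase wherever nothing else is named, with each barrier counted from the complex of the two partners. The ring closure comes with a -52.8 kcal/mol reaction energy in electronic energy between the minima at the two ends of the path at ωB97M-V/def2-TZVP//B3LYP-D3(BJ)/def2-SVP in the gas phase. To reach the saddle point the pair has to pass a barrier of 11.5 kcal/mol in electronic energy above the complex of the two partners at ωB97M-V/def2-TZVP//B3LYP-D3(BJ)/def2-SVP in the gas phase. Regarding that number, the blind forecast of 14.0 kcal/mol for the barrier in electronic energy above the complex of the two partners at ωB97M-V/def2-TZVP//B3LYP-D3(BJ)/def2-SVP in the gas phase lies 2.5 kcal/mol over the calculated value.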